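What does it do to a four-membered ring closure when the group on one of the carbons that gains a bond is changed from methyl to amino?

Both reactions bring the same carbonyl partner, `C[C:8](N)=[O:5]`, to a cis-substituted alkene. In the amino member the alkene is `N/[CH:2]=[CH:6]\N`, and the whole step is `C[C:8](N)=[O:5].N/[CH:2]=[CH:6]\N>>C[C:8]1(N)[O:5][CH:2](N)[CH:6]1N`. In the methyl member the alkene is `C/[CH:6]=[CH:2]\N`, and the product is `C[C@@:8]1(N)[O:5][C@@H:2](N)[C@H:6]1C`. C8-C6 forms and O5-C2 forms, and a ring of four atoms results. C8-O5 drops to a single bond, and C6-C2 drops to a single bond as well.

Where does the varied group sit? It stands directly on C6, an atom that gains a bond. C2 is its neighbour and carries an amino group in both members. C8 and O5 belong to the unchanged partner.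

How high is the climb in each case? For what comes next, energies are given in electronic energy at ωB97M-V/def2-TZVP//B3LYP-D3(BJ)/def2-SVP in the gas phase, unless something else is named, and a barrier is counted from the complex of the two partners. The calculation gives that going from the methyl member to the amino member lowers the barrier in electronic energy above the complex of the two partners at ωB97M-V/def2-TZVP//B3LYP-D3(BJ)/def2-SVP in the gas phase by 4.4 kcal/mol, from 51.4 kcal/mol to 47.0 kcal/mol.

Where does each step end? According to the calculation, the reaction energy in electronic energy between the minima at the two ends of the path at ωB97M-V/def2-TZVP//B3LYP-D3(BJ)/def2-SVP in the gas phase for the methyl member, 8.2 kcal/mol, and that for the amino member, 9.0 kcal/mol, are about the same.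

The changed group stands on C6. The bond to ask about next is C8-C6. How long is it at each saddle point? The calculation finds that C8-C6 at the transition state of the amino member, 1.67 Å, is shorter than that bond at the transition state of the methyl member, 1.72 Å.

And the other new bond, one atom away from the change? Here the calculation finds that O5-C2 at the transition state of the amino member, 2.40 Å, is longer than that bond at the transition state of the methyl member, 2.34 Å.

Which of the two new bonds has come further within each member? A word on definitions is needed here: the bond orders are of Wiberg's kind, in the IAO basis and the charges are IAO charges, at B3LYP-D3(BJ)/def2-SVP. For the amino case, at the transition state of the amino member, O5-C2 is less advanced than C8-C6. In the other case, C8-C6 is further along than O5-C2 at the transition state of the methyl member. As for the place along the path, the transition state is central in both members.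

What charge do the four reacting atoms carry? On the atom that bears the varied group, the calculation gives that the charge on C6 at the transition state of the amino member, -0.08 e, is more positive than that at the transition state of the methyl member, -0.19 e. For the remaining three atoms, the two members are about the same in the charge on C2, the charge on O5 and the charge on C8, all at the transition state.

Which distance at the transition state goes with the barrier in this pair?

In this pair the lower barrier in electronic energy above the complex of the two partners at ωB97M-V/def2-TZVP//B3LYP-D3(BJ)/def2-SVP in the gas phase goes with the longer O5-C2 distance at the transition state.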